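`CC(C)(c1ccco1)[C:3]#[CH:8].C[S:5][OH:2]`

Next to C3 of the terminal alkyne stands a quaternary carbon bearing two methyl groups and a furan ring, while C8, the other end of the triple bond, bears one hydrogen: `CC(C)(c1ccco1)[C:3]#[CH:8].C[S:5][OH:2]>>CC(C)(c1ccco1)/[CH:3]=[CH:8]/[S@@:5](C)=[O:2]`. As drawn, from left to right, this step is a syn addition of a sulfenic acid to an alkyne over five centres, giving the vinyl sulfoxide.

The partner of the alkyne is methanesulfenic acid, `C[S:5][OH:2]`, in which S5 bears a methyl group and O2, and O2 bears H2. Two bonds form and one breaks. The O2-H2 bond breaks, H2 attaches to C3 in the new C3-H2 bond, and S5 attaches to the alkyne end in the new C8-S5 bond. In the product, `C[S@@:5](=[O:2])/[CH:8]=[CH:3]/C(C)(C)c1ccco1`, C3-C8 is drawn as a double bond. C3 now bears the former H2 and the quaternary carbon, and C8 bears its hydrogen and S5. S5 holds the methyl group, C8 and a doubly bonded O2, and it is drawn as a stereocentre of one configuration. The sulfinyl group and the quaternary carbon stand on opposite sides of the new double bond.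

Both barriers are electronic energies in the gas phase, counted from the separated molecules, on geometries from B3LYP-D3(BJ)/def2-SVP. 8.0 kcal/mol at B3LYP-D3(BJ)/def2-SVP, 10.5 kcal/mol at B3LYP-D3(BJ)/def2-TZVP: this step's barrier moves by +2.5 kcal/mol between the two. Computed alike, 338 steps of its class show a median move of +1.7 kcal/mol; eight of ten of those steps lie between +1.2 kcal/mol and +2.8 kcal/mol: this step lies inside that span. On a next step computed alike the B3LYP-D3(BJ)/def2-SVP barrier and the class's median together estimate the barrier that B3LYP-D3(BJ)/def2-TZVP would give, allowance 1.1 kcal/mol: in the class itself that held for eight of ten or more of the steps. Left as it stands, this step's 8.0 kcal/mol at B3LYP-D3(BJ)/def2-SVP lies 2.5 kcal/mol from its barrier at B3LYP-D3(BJ)/def2-TZVP; the sum with the median, 9.7 kcal/mol, is 0.8 kcal/mol off, within the allowance. This step belongs to the 338 steps counted.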